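`CC(=O)O[C:7]1=[C:8](C)[CH2:4][O:1][C:6](=O)[CH2:3]1`

What can be said before any calculation? Only what the drawings hold. Two six-membered rings are compared. The one group that varies sits on C7: acetoxy in `CC(=O)O[C:7]1=[C:8](C)[CH2:4][O:1][C:6](=O)[CH2:3]1`, trimethylsiloxy in `C[C:8]1=[C:7](O[Si](C)(C)C)[CH2:3][C:6](=O)[O:1][CH2:4]1`. In both rings C7 and C8 share the double bond, C8 bears a methyl group, C3 links C7 to the carbonyl carbon C6, and C4 links C8 to the ring oxygen O1. Carbon dioxide leaves from both: C3-C6 breaks, C4-O1 breaks, C3-C7 rises to a double bond, C8-C4 rises to a double bond, C7-C8 drops to a single bond, and O1-C6 rises to a double bond. C7 belongs to neither breaking bond. It stands next to C3, an end of C3-C6, and next to C8.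

What should a change on that atom do? The forecaster pictured a transition state with charge separation, a negative departing fragment and a somewhat positive stretch of carbon over C4, C8 and C7. The forecaster reasoned that a lone pair on the oxygen at C7 would stabilize such a state in proportion to its donating power. It reasoned that the silyloxy oxygen would keep its lone pair free for donation, and it thought that the acetoxy oxygen would be tied to its adjacent carbonyl. The forecaster concluded that the trimethylsiloxy member would have the lower barrier, and it guessed a figure for the gap between the two.

Unless something else is named, an energy here is an electronic energy at ωB97M-V/def2-TZVP on geometries from B3LYP-D3(BJ)/def2-SVP in the gas phase, and a barrier is counted from the reactant at its lowest located minimum. On direction, the blind forecast that the trimethylsiloxy member would have the lower barrier holds: the barrier in electronic energy above the reactant at its lowest located minimum at ωB97M-V/def2-TZVP//B3LYP-D3(BJ)/def2-SVP in the gas phase for the trimethylsiloxy member, 34.5 kcal/mol, is lower than that for the acetoxy member, 44.5 kcal/mol. The blind forecast of 2.0 kcal/mol for the gap by which the trimethylsiloxy member would lie below the other, both barriers taken in electronic energy above the reactant at its lowest located minimum at ωB97M-V/def2-TZVP//B3LYP-D3(BJ)/def2-SVP in the gas phase, came out 8.0 kcal/mol too small. Stated from one member to the other, the barrier in electronic energy above the reactant at its lowest located minimum at ωB97M-V/def2-TZVP//B3LYP-D3(BJ)/def2-SVP in the gas phase of the trimethylsiloxy member lies 10.0 kcal/mol below that of the acetoxy member.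

What has to be known next is how each transition state looks, bond by bond. The group stands next to C3. The bond to ask about next is C3-C6. By bond order is meant the Wiberg bond order in the IAO basis, by charge the IAO charge, at B3LYP-D3(BJ)/def2-SVP. How far has C3-C6 come in each member? The share of its change in bond order that C3-C6 has made at the transition state of the acetoxy member, 31%, is larger than that at the transition state of the trimethylsiloxy member, 22%. How does it stand against the other breaking bond, C4-O1? At the transition state of the acetoxy member, C4-O1 is further along than C3-C6, and at the transition state of the trimethylsiloxy member, C3-C6 is less advanced than C4-O1. What about the other bond and the carbons at the ends of the breaking bonds? The two members are about the same in the share of its change in bond order that C4-O1 has made, the charge on C3, the charge on C4 and the charge on C6, all at the transition state. Where on the path do the two saddle points sit? The transition state is central in both members.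

Where does the step end, once carbon dioxide and the diene stand apart? The reaction energy in electronic energy between the separate, relaxed molecules of the two sides at ωB97M-V/def2-TZVP//B3LYP-D3(BJ)/def2-SVP in the gas phase for the acetoxy member, 2.9 kcal/mol, is higher than that for the trimethylsiloxy member, 1.5 kcal/mol. How do the two barriers look with the method that supplied the geometries? The barrier in electronic energy above the reactant at its lowest located minimum at B3LYP-D3(BJ)/def2-SVP in the gas phase for the trimethylsiloxy member, 28.8 kcal/mol, is lower than that for the acetoxy member, 39.4 kcal/mol.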